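Let us begin at the reactant end of the path, with the two molecules standing on the board as drawn. What we have is `C[C:2]#[N+:3][O-:7].C/[N:4]=[CH:9]/CC(F)(F)F>>C[C:2]1=[N:3][O:7][C@@H:9](CC(F)(F)F)[N:4]1C`. The step drawn here, read from left to right, is a 1,3-dipolar cycloaddition of a nitrile oxide to an imine.

Take the two molecules on the left one at a time. In the nitrile oxide `C[C:2]#[N+:3][O-:7]`, C2 carries a methyl group and is joined by a triple bond to N3, and N3 is joined to O7. N3 bears the formal plus charge and O7 the formal minus. In the imine `C/[N:4]=[CH:9]/CC(F)(F)F`, N4 carries a methyl group and stands in a double bond to C9, and C9 carries one hydrogen and a methylene group that leads on to the trifluoromethyl group.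

Now the right-hand side of the arrow. Two bonds form, C2-N4 and O7-C9. The atoms C2, N3, O7, C9 and N4 make up a ring of five atoms in the drawn product `C[C:2]1=[N:3][O:7][C@@H:9](CC(F)(F)F)[N:4]1C`, and the formal charges are gone. N4-C9 drops to a single bond. C2-N3 is drawn triple on the left and double on the right. N3-O7 is drawn single on both sides. C9 now holds four different groups: hydrogen, the methylene group, O7 and N4. The two methyl groups stay where they were, on C2 and on N4.

That is all the drawing tells us. What it leaves open is where the transition state lies on the path and in what sequence the two new bonds change. Two conventions come in here. The level is B3LYP-D3(BJ)/def2-SVP in the gas phase and the energies are given in electronic energy, unless something else is named; a barrier is counted from the complex of the two partners. Bond orders are Wiberg bond orders in the IAO basis.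

On the path we watch two pairs of atoms, C2 with N4 and O7 with C9. At 3% of the stretch of the path in which the bonds change the electronic energy at B3LYP-D3(BJ)/def2-SVP in the gas phase is 9.9 kcal/mol above the complex of the two partners, with C2-N4 at 2.40 Å (bond order 0.07), O7-C9 at 2.58 Å (0.06).

Where does the transition state lie? The transition state comes at 23% of the stretch of the path in which the bonds change. How high does it stand? The climb comes out as a 15.6 kcal/mol barrier in electronic energy above the complex of the two partners at B3LYP-D3(BJ)/def2-SVP in the gas phase. Beside it stands a 16.9 kcal/mol barrier in electronic energy above the complex of the two partners at ωB97M-V/def2-TZVP//B3LYP-D3(BJ)/def2-SVP in the gas phase. How far have the bond changes come at that point? Judged by how far the bond changes have come at the transition state, 25% on average (under 40% early, over 60% late), the transition state is early; the per cent of the stretch says where it lies on the way, which is another measure. The path has a single stage.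

And do C2-N4 and O7-C9 change together or one after the other? Along the path O7-C9 lags behind C2-N4.

We turn once more to C2 with N4 and O7 with C9. At 75% of the stretch of the path in which the bonds change the electronic energy at B3LYP-D3(BJ)/def2-SVP in the gas phase is 16.3 kcal/mol below the complex of the two partners, with C2-N4 at 1.45 Å (bond order 0.98), O7-C9 at 1.70 Å (0.74). The point at 75% of that stretch is not the path's end: its energy stands 16.6 kcal/mol above the minimum at the product end of the path. The calculation gives a -32.9 kcal/mol reaction energy in electronic energy between the minima at the two ends of the path at B3LYP-D3(BJ)/def2-SVP in the gas phase.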